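`C[C:3](C)=[S+:7][O-:1].c1ccc([C:8]#[CH:6])nc1>>C[C:3]1(C)[S:7][O:1][C:8](c2ccccn2)=[CH:6]1`

`C[C:3](C)=[S+:7][O-:1].O=[N+]([O-])c1ccc([C:8]#[CH:6])cc1>>C[C:3]1(C)[S:7][O:1][C:8](c2ccc([N+](=O)[O-])cc2)=[CH:6]1`

The two reactions drawn here belong to one class: read from left to right, each is a 1,3-dipolar cycloaddition of a sulfine (a thiocarbonyl oxide) to an alkyne.

The single change between the two structures is the group on C8: a pyridine ring joined through the ring carbon next to its nitrogen in the 2-pyridyl member, and a benzene ring in the 4-nitrophenyl member, with the nitro group on the ring carbon opposite the one bound to C8. The sulfine is the same molecule in both members. Its carbon C3 carries two methyl groups and a double bond to S7, and S7, formally positive, is bound to O1, formally negative. Each alkyne is terminal: C6 bears a hydrogen, C8 bears the varied ring, and a triple bond joins the two carbons. In both members, C3-C6 forms and O1-C8 forms. C3-S7 drops to a single bond, and C6-C8 drops to a double bond. No bond breaks in the drawing, and the formal charges on S7 and O1 are absent from the product. The varied group sits directly on a reacting atom: C8, which takes up the new bond to O1. Each product is a neutral ring of five atoms, running C3, S7, O1, C8, C6 and closing back to C3. There, C3 keeps its two methyl groups, C6 its hydrogen, and C8 its 2-pyridyl or 4-nitrophenyl group.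

One set of geometries, from B3LYP-D3(BJ)/def2-SVP, serves both kinds of energy, and the harmonic frequencies come from there too; the two barriers have one kind of zero: the separated molecules; a gap is called only where it is larger than 1.0 kcal/mol; the barriers are told at B3LYP-D3(BJ)/def2-SVP, in the gas phase, all of them; a free energy here means 298.15 K and an ideal gas at 1 atm for every molecule; at the saddle point the two molecules move as one: of two molecules' translation and rotation only one molecule's is left, and the free energy counts that loss where the electronic energy does not.

The 2-pyridyl member comes to a barrier of 12.7 kcal/mol in electronic energy, the 4-nitrophenyl member to one of 11.9 kcal/mol; with 0.8 kcal/mol between the two, the barriers are too close to call.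

The 2-pyridyl member's barrier stands at 25.9 kcal/mol and the 4-nitrophenyl member's at 24.6 kcal/mol in free energy: the two lie 1.3 kcal/mol apart, and the 4-nitrophenyl member has the lower barrier.

From electronic energy to free energy the 2-pyridyl member's barrier moves by +13.2 kcal/mol and the 4-nitrophenyl member's by +12.7 kcal/mol: the gap (the 4-nitrophenyl member's barrier less the 2-pyridyl member's) goes from -0.8 kcal/mol to -1.3 kcal/mol and so moves by 0.5 kcal/mol.

Among 562 counted pairs that 457 reactions of the class form, the sizes of the moves have these medians: 13.5 kcal/mol for a barrier, 0.4 kcal/mol for a gap; for eight of ten gaps the move is 0.7 kcal/mol or less; among the 276 pairs with a called gap in electronic energy the order is the same in free energy for 221, the other way round for none and too close to call for 55; this pair is among those counted.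

Turning to a further pair of the class, the gap in free energy is usually found within 0.7 kcal/mol of the gap in electronic energy; a barrier by itself moves by 13.5 kcal/mol in the median, at least twice as far as a gap (0.4 kcal/mol); what is counted is how the change of the kind of energy carries through a pair, not the error of the harmonic treatment.

The gap of this pair moves by 0.5 kcal/mol, which lies within the 0.7 kcal/mol of eight in ten; in electronic energy the two are too close to call; in free energy the 4-nitrophenyl member has the lower barrier.

How often such an estimate holds was counted on some computed cases of the class; for further cases it may hold less often.

The electronic barriers are better taken from ωB97M-V/def2-TZVP, which on the same geometries gives 23.0 kcal/mol for the 2-pyridyl member and 22.8 kcal/mol for the 4-nitrophenyl member.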